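Look at what sits on the reacting atoms in `COC(=O)[N-:3][N+:9](C)=[CH2:6].c1cc([C:4]#[CH:2])co1>>COC(=O)[N:3]1[N:9](C)[CH2:6][C:4](c2ccoc2)=[CH:2]1`. What does the first molecule offer you? N3 carries a negative formal charge and the methoxycarbonyl group. Its neighbour N9 carries a positive formal charge and a methyl group, and N9 is double-bonded to C6, a methylene end. In the second molecule, C4 bears a furan ring and C2, at the end of the triple bond, bears one hydrogen.

Which bonds change as drawn? Two bonds form, C6-C4 and N3-C2, and the product holds a new five-membered ring. C6-N9 drops to a single bond, and C4-C2 is triple on the left and double on the right. The product carries no formal charge.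

As drawn, from left to right, this step is a 1,3-dipolar cycloaddition of an azomethine imine to an alkyne.

Where do the structures come from? The saddle point and the minima on both sides were optimised at B3LYP-D3(BJ)/def2-SVP, and every other level you meet here is a single point on those geometries. That leaves you with three open questions. How high is the barrier? What is the reaction energy? How far do these two numbers differ from one level to the next?

The level is B3LYP-D3(BJ)/def2-SVP in the gas phase, the energies are given in electronic energy and a barrier is counted from the separated molecules, unless something else is named. Begin with the level of the geometries. For the saddle point, the calculation finds a 2.8 kcal/mol barrier at B3LYP-D3(BJ)/def2-SVP in the gas phase, in electronic energy, above the separated molecules. The step as a whole comes to a reaction energy of -69.7 kcal/mol at B3LYP-D3(BJ)/def2-SVP in the gas phase, in electronic energy, between the separate, relaxed molecules of the two sides.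

Now take B3LYP/def2-SVP, on the same structures. What becomes of the barrier? The saddle point now carries a 10.3 kcal/mol barrier at B3LYP/def2-SVP//B3LYP-D3(BJ)/def2-SVP in the gas phase, in electronic energy, above the separated molecules. For the whole step you get a reaction energy of -62.6 kcal/mol at B3LYP/def2-SVP//B3LYP-D3(BJ)/def2-SVP in the gas phase, in electronic energy, between the separate, relaxed molecules of the two sides. How far is that barrier from the one you started with? Set against B3LYP-D3(BJ)/def2-SVP, B3LYP/def2-SVP//B3LYP-D3(BJ)/def2-SVP raises the barrier, counted from the separated molecules, by 7.5 kcal/mol; both barriers are in electronic energy in the gas phase.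

Next comes ωB97X-D/def2-SVP, again on those structures. What do you find at the saddle point this time? The computed value is a 4.9 kcal/mol barrier at ωB97X-D/def2-SVP//B3LYP-D3(BJ)/def2-SVP in the gas phase, in electronic energy, above the separated molecules. The whole step stands at a reaction energy of -76.5 kcal/mol at ωB97X-D/def2-SVP//B3LYP-D3(BJ)/def2-SVP in the gas phase, in electronic energy, between the separate, relaxed molecules of the two sides. And the distance from your starting barrier? Set against B3LYP-D3(BJ)/def2-SVP, ωB97X-D/def2-SVP//B3LYP-D3(BJ)/def2-SVP raises the barrier, counted from the separated molecules, by 2.1 kcal/mol; both barriers are in electronic energy in the gas phase. Outside that comparison, ωB97M-V/def2-TZVP, which benchmarks usually find more accurate, gives this step a barrier of 7.7 kcal/mol and a reaction energy of -67.9 kcal/mol on the same geometries.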